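The 2-furyl member: `CCC[C:4]#[N+:2][S-:7].c1coc([CH:8]=[CH2:6])c1>>CCC[C:4]1=[N:2][S:7][CH2:6][C@H:8]1c1ccco1`
The methylthio member: `CCC[C:4]#[N+:2][S-:7].CS[CH:8]=[CH2:6]>>CCC[C:4]1=[N:2][S:7][CH2:6][C@@H:8]1SC`
The two reactions drawn here belong to one class: read from left to right, each is a 1,3-dipolar cycloaddition of a nitrile sulfide to an alkene.

Same in both: the nitrile sulfide `CCC[C:4]#[N+:2][S-:7]`. C4 carries a propyl chain and is triple-bonded to N2, and N2 is bonded to S7, with the formal plus charge on N2 and the formal minus charge on S7. Each alkene partner has a C8-C6 double bond. C6 is the bare methylene end; C8 carries one hydrogen and the group that varies.

Bond changes, the same for both members: two bonds form, C4-C8 and S7-C6. Nothing is drawn as breaking outright. C8-C6 drops to a single bond, and C4-N2, drawn triple at the start, is drawn double at the end.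

The one change is the group on C8, so it sits directly on an atom of the new C4-C8 bond. In the 2-furyl member it is a furan ring, attached through the ring carbon next to the ring oxygen. In the methylthio member it is a methyl group attached through sulfur.

Each product is a five-membered ring made of three atoms from the nitrile sulfide and two from the alkene, with one nitrogen and one sulfur bonded to each other. In the ring, C4 keeps its propyl chain and C8 keeps its varied group, and C8 is drawn as a stereocentre.

The two barriers have one kind of zero: the separated molecules; the barriers are told at B3LYP-D3(BJ)/def2-SVP, in the gas phase, all of them; a gap is called only where it is larger than 1.0 kcal/mol; the geometries come from B3LYP-D3(BJ)/def2-SVP for both kinds of energy, the harmonic frequencies from the same level; a free energy here means 298.15 K and an ideal gas at 1 atm for every molecule; two freely moving molecules have become one body at the saddle point, which trades translation and rotation for vibration, and the free energy counts this trade where the electronic energy does not.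

The 2-furyl member comes to a barrier of 3.1 kcal/mol in electronic energy, the methylthio member to one of 5.6 kcal/mol; between the two lies a gap of 2.5 kcal/mol, the 2-furyl member being the lower.

In free energy the calculation gives 17.2 kcal/mol for the 2-furyl member and 19.1 kcal/mol for the methylthio member; the 2-furyl member's is the lower by 1.9 kcal/mol.

From electronic energy to free energy the 2-furyl member's barrier moves by +14.1 kcal/mol and the methylthio member's by +13.5 kcal/mol; taken as the methylthio member's barrier less the 2-furyl member's, the gap is +2.5 kcal/mol in electronic energy and +1.9 kcal/mol in free energy, a move of 0.6 kcal/mol.

Among 522 counted pairs that 364 reactions of the class form, the median size of a barrier's move is 13.0 kcal/mol, that of a gap's move 0.5 kcal/mol; 1.0 kcal/mol or less holds for eight of ten gaps; where the gap is called in electronic energy, in 284 pairs, the order holds in free energy in 229, turns in 1 and is too close to call in 54; this pair is one of those counted.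

As for a further pair of this class, take the gap in electronic energy as the estimate of the gap in free energy, usually to within 1.0 kcal/mol; against a gap's 0.5 kcal/mol, a barrier's own median move is 13.0 kcal/mol: twice as much or more; what is counted is how the change of the kind of energy carries through a pair, not the error of the harmonic treatment.

With 0.6 kcal/mol, the move of this pair's gap lies within the 1.0 kcal/mol that eight of ten keep; and the order stands: the lower barrier is the 2-furyl member's in electronic energy and in free energy.

How often such an estimate holds was counted on some computed cases of the class; for further cases it may hold less often.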